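The bonds at stake in `COC(=O)[C:9]1=[C:3](F)[CH2:1][S:6](=O)(=O)[CH2:4]1>>COC(=O)[C:9]([C:3](F)=[CH2:1])=[CH2:4].O=[S:6]=O` are C1-S6 and C4-S6, which break, and C1-C3, C9-C4 and C3-C9, which change their order. The reactant `COC(=O)[C:9]1=[C:3](F)[CH2:1][S:6](=O)(=O)[CH2:4]1` is a five-membered ring of four carbons and one sulfur, running C1, C3, C9, C4, S6 around the ring. The sulfur S6 carries two oxygens as a sulfone and is joined to the methylene carbons C1 and C4. The ring double bond lies between C3 and C9; C3 bears the fluorine and C9 bears the methyl ester group. Loss of S6 with its two oxygens gives sulfur dioxide, `O=[S:6]=O`, and opens the ring, and one molecule becomes two. Each methylene carbon gives up its bond to sulfur and takes up a double bond to its carbon neighbour. C1-C3 rises to a double bond, C9-C4 rises to a double bond, and C3-C9 drops to a single bond. The other product, `[CH2:1]=[C:3](F)[C:9](=[CH2:4])C(=O)OC`, is an open-chain diene with methylene ends at C1 and C4, the fluorine still on C3 and the ester group still on C9. The ester group and the carbon-fluorine bond take no part in the change. The five bond changes belong to one reaction step. How high is the saddle point that separates the ring from the two products? No structure was relaxed in a solvent: each number there rests on single points at the gas-phase geometries and is set against the gas phase; energies are electronic, at B3LYP-D3(BJ)/def2-SVP, the barrier counted from the minimum at the reactant end of the path; 0.5 kcal/mol or less counts as about the same. For the loss of sulfur dioxide from the ring, the calculation finds a barrier of 20.6 kcal/mol in the gas phase. The conductor-like model raises the barrier by 1.3 kcal/mol in acetonitrile and raises it by 0.8 kcal/mol in toluene. SMD raises the barrier by 1.5 kcal/mol in acetonitrile and raises it by 0.9 kcal/mol in toluene. Which of the two continuum models is used, the conductor-like one or SMD, moves the barrier by no more than 0.5 kcal/mol for either solvent. By charge is meant the IAO charge. The labelled atoms are the ring atoms of the reactant as drawn, C1, C3, C4, C9 and S6, where C1-S6 and C4-S6 break, C1-C3 and C9-C4 each rise to a double bond, and C3-C9 drops to a single bond. Signs aside, the labelled atoms bear 0.65 e less charge at the transition state than at the reactant end of the path. Of every 100 steps computed alike whose labelled atoms bear over 0.10 e less charge, signs aside, at the transition state, acetonitrile in the conductor-like model lowers the barrier in 31, leaves it about the same in 35 and raises it in 34: this step is one of the 34 with the higher barrier; in SMD acetonitrile raises this step's barrier. With the geometries unchanged, a better level, ωB97M-V/def2-TZVP, gives this step a gas-phase barrier of 34.6 kcal/mol.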